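`CC[C:9](C)=[C:2]=O.CCC(C)=[C:6]=[O:5]`

Two bonds have to be made, C9-C6 and C2-O5, in the step `CC[C:9](C)=[C:2]=O.CCC(C)=[C:6]=[O:5]>>CC/C(C)=[C:6]1\[C@@:9](C)(CC)[C:2](=O)[O:5]1`. C9-C2 drops to a single bond, and C6-O5 drops to a single bond. The two reactants are one and the same molecule, `CCC(C)=C=O`. In the product, C9 bears its methyl and ethyl groups and is bonded to C6 and C2, while O5 links C6 to C2. The drawn product carries a four-membered ring.

The step drawn here, read from left to right, is a [2+2] cycloaddition of two ketenes to a 4-alkylidene beta-lactone (the diketene type).

How high is the saddle point on the way to that ring, and what does the word barrier mean for it? One saddle point can be quoted in several kinds of energy and at several levels, and each choice prints a number of its own. Where does the count start?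

For all that comes, energies are given in electronic energy at ωB97M-V/def2-TZVP//B3LYP-D3(BJ)/def2-SVP in the gas phase, unless something else is named, and a barrier is counted from the separated molecules. On that footing the calculation finds a barrier in electronic energy above the separated molecules at ωB97M-V/def2-TZVP//B3LYP-D3(BJ)/def2-SVP in the gas phase that comes to 22.4 kcal/mol.

What happens once the nuclei are allowed their vibrations? The first answer is a barrier in electronic energy with zero-point energy above the separated molecules at ωB97M-V/def2-TZVP//B3LYP-D3(BJ)/def2-SVP in the gas phase that comes to 23.6 kcal/mol.

And the heat content of the system? For this step the calculation has a barrier in enthalpy above the separated molecules at ωB97M-V/def2-TZVP//B3LYP-D3(BJ)/def2-SVP in the gas phase that comes to 22.9 kcal/mol.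

The next question concerns free energy, the quantity that carries temperature and pressure. Here the step shows a barrier in free energy (harmonic, 1 atm) above the separated molecules at ωB97M-V/def2-TZVP//B3LYP-D3(BJ)/def2-SVP in the gas phase that comes to 37.0 kcal/mol.

Soft vibrations can be handled in another way. The treatment of low modes after Grimme gives each vibration an entropy between that of a harmonic oscillator and that of a free rotor, nearer the rotor the softer the vibration, while zero-point energy and enthalpy stay harmonic. With this treatment the step shows a barrier in free energy (low modes after Grimme, 1 atm) above the separated molecules at ωB97M-V/def2-TZVP//B3LYP-D3(BJ)/def2-SVP in the gas phase that comes to 37.6 kcal/mol.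

What does a change of standard state do to these two numbers? The harmonic treatment now comes out as a barrier in free energy (harmonic, 1 M) above the separated molecules at ωB97M-V/def2-TZVP//B3LYP-D3(BJ)/def2-SVP in the gas phase that comes to 35.1 kcal/mol. Beside it stands a barrier in free energy (low modes after Grimme, 1 M) above the separated molecules at ωB97M-V/def2-TZVP//B3LYP-D3(BJ)/def2-SVP in the gas phase that comes to 35.7 kcal/mol.

The question of level remains, on unchanged geometries. What does each level give? Side by side, on the geometries optimised at B3LYP-D3(BJ)/def2-SVP, the saddle point's and those of the minima on both sides, the barrier in electronic energy above the separated molecules in the gas phase comes to 20.8 kcal/mol at B3LYP-D3(BJ)/def2-SVP, 19.4 kcal/mol at B3LYP-D3(BJ)/6-31G(d), 18.1 kcal/mol at PBE0-D3(BJ)/def2-SVP, 22.7 kcal/mol at ωB97X-D/6-311+G(d,p) and 22.4 kcal/mol at ωB97M-V/def2-TZVP.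

How far does each change of level move the number, counted against the level of the geometries? Take the changes one at a time. To begin with, in electronic energy in the gas phase, the change from B3LYP-D3(BJ)/def2-SVP to B3LYP-D3(BJ)/6-31G(d)//B3LYP-D3(BJ)/def2-SVP lowers the barrier, counted from the separated molecules, by 1.4 kcal/mol. Next, in electronic energy in the gas phase, the change from B3LYP-D3(BJ)/def2-SVP to PBE0-D3(BJ)/def2-SVP//B3LYP-D3(BJ)/def2-SVP lowers the barrier, counted from the separated molecules, by 2.7 kcal/mol. Finally, in electronic energy in the gas phase, the change from B3LYP-D3(BJ)/def2-SVP to ωB97X-D/6-311+G(d,p)//B3LYP-D3(BJ)/def2-SVP raises the barrier, counted from the separated molecules, by 1.9 kcal/mol.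

Where does the step lead once the ring has closed? The calculation has a reaction energy in electronic energy between the minima at the two ends of the path at B3LYP-D3(BJ)/def2-SVP in the gas phase that comes to -29.5 kcal/mol. The step also shows a reaction energy in electronic energy between the minima at the two ends of the path at ωB97M-V/def2-TZVP//B3LYP-D3(BJ)/def2-SVP in the gas phase that comes to -32.8 kcal/mol.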